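For the reaction of the substrate with the bromomethane, `C1N(CCN(c2ccccc2)C1)[C@@H]1CC[N:6](Cc2ccccc2)C[C@@H]1O.[CH3:2][Br:3]>>O[C@H]1C[N@@+:6](Cc2ccccc2)([CH3:2])CC[C@H]1N1CCN(c2ccccc2)CC1.[Br-:3]`, how high is the barrier, and how long are N6-C2 and C2-Br3 at the transition state?

The forecaster could see the structures, the bonds that change, the level, the medium and what was asked; it could see no number of the calculation. The change drawn is an SN2 attack on an alkyl halide by a tertiary amine.

The forecaster reasoned that N6 would attack C2 from the back as bromide left. It reasoned that two neutral molecules would have to separate charge at the saddle point. The forecaster concluded that such a transition state would be strongly dipolar and late. The forecaster judged N6 to be a fairly basic nitrogen. It argued that a methyl electrophile would keep the cost of attack small. Bromide was thought to be a reasonably good leaving group. The size of the substrate should stabilise the developing charges. The hydroxyl group might reach the departing bromide. Attraction between the partners should bring the saddle point down further. The forecaster concluded that the barrier would sit beneath that of a simple tertiary amine. For the geometry, lateness should mean a strongly stretched C2-Br3. The forecaster expected N6-C2 to be fairly short at the transition state, though above its final length.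

The barrier comes first. OrbMol v2 (a neural network potential) provided the energies and structures. Gas-phase electronic energy is meant, measured from the separate molecules, except where stated. The computation yields a 20.9 kcal/mol barrier. The blind guess of 12.0 kcal/mol for the barrier ended up 8.9 kcal/mol too low. The barrier comes from a single starting conformer.

Now the bonds themselves. GFN2-xTB gave charges and Wiberg bond orders. The transition state carries N6-C2 with a bond order of 0.39 at the transition state and C2-Br3 with a bond order of 0.54. Between the two partners, the substrate has given up charge at the saddle point, and the bromomethane has taken up charge at the saddle point.

That leaves the lengths. N6-C2 forms in this step. The optimised saddle point shows N6-C2 at 1.95 Å at the saddle. The forecast of 2.05 Å for N6-C2 came out 0.10 Å too long. The product has N6-C2 of length 1.50 Å in the path's last minimum.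

C2-Br3 breaks in the same step. The reactant has C2-Br3 of length 1.95 Å at the path's reactant end, and the saddle point has C2-Br3 of length 2.51 Å at the transition state. The guess of 2.45 Å for C2-Br3 lay 0.06 Å too short. The potential approximates ωB97M-V in def2-TZVPD.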